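`C/[C:5](C(=O)C(F)(F)F)=[S+:7]\[O-:6].C[C:3]#[C:1]C(F)F`

Look at the ring of five atoms in which the bonds change: C5, S7 and O6 belong to one partner, C3 and C1 to the other. You have the whole reaction here: `C/[C:5](C(=O)C(F)(F)F)=[S+:7]\[O-:6].C[C:3]#[C:1]C(F)F>>C[C@@:5]1(C(=O)C(F)(F)F)[S:7][O:6][C:3](C)=[C:1]1C(F)F`. The step drawn here, read from left to right, is a 1,3-dipolar cycloaddition of a sulfine (a thiocarbonyl oxide) to an alkyne. This sulfine has two forms, and this step starts from the one with the larger group on carbon across from the oxygen; its barrier and reaction energy count from that form alone.

Now read the structures with me. In the sulfine, C5 carries a methyl group and a trifluoroacetyl group, and it is doubly bonded to S7, which bears a formal positive charge. S7 in turn holds O6, which bears a formal negative charge. In the alkyne, C3 carries a methyl group, C1 carries a difluoromethyl group, and a triple bond joins the two.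

To reach the product you draw two new bonds: C5-C1 forms, and O6-C3 forms. C5-S7 drops to a single bond. C1-C3 is drawn as a triple bond on the left and as a double bond on the right. On the right, C5 holds four single bonds: to S7, to C1, to its methyl group and to the carbonyl carbon. C3 now bears O6 and its methyl group, and C1 bears C5 and the difluoromethyl group.

You need two conventions to walk the path. The setting, unless another is named: electronic energy, B3LYP-D3(BJ)/def2-SVP, the gas phase, with a barrier measured from the complex of the two partners. Charges are IAO charges and bond orders are Wiberg bond orders in the IAO basis.

Keep your eye on C5 with C1 and on O6 with C3: at 25% of the stretch of the path in which the bonds change, the electronic energy at B3LYP-D3(BJ)/def2-SVP in the gas phase is 21.3 kcal/mol above the complex of the two partners, with C5-C1 at 2.34 Å (bond order 0.19), O6-C3 at 2.32 Å (0.16). Where does the transition state lie? The transition state is reached at 39% of the stretch of the path in which the bonds change. Does that count as early or late? At the transition state the two forming bonds stand, on average, at 31% of their change in bond order; under 40% counts as early and over 60% as late, so it is early; the per cent of the stretch measures something else, the place on the way. Along the path the bonds change in one stage.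

At the transition state the reacting atoms form that ring of five, and the carbonyl group on C5 stands s-cis, its oxygen on the same side of its bond to C5 as the double bond C5-S7.

How high is that transition state? The climb comes out as a barrier of 23.2 kcal/mol at B3LYP-D3(BJ)/def2-SVP in the gas phase, in electronic energy, above the complex of the two partners. Beside it stands a barrier of 29.0 kcal/mol at ωB97M-V/def2-TZVP//B3LYP-D3(BJ)/def2-SVP in the gas phase, in electronic energy, above the complex of the two partners.

Look again at C5-C1 and O6-C3: at 97% of the stretch of the path in which the bonds change, the electronic energy at B3LYP-D3(BJ)/def2-SVP in the gas phase is 27.6 kcal/mol below the complex of the two partners, with C5-C1 at 1.61 Å (bond order 0.93), O6-C3 at 1.42 Å (1.01). At 97% of that stretch the path is not yet at its end: the energy there lies 23.8 kcal/mol above the minimum at the product end of the path. Across the whole step the calculation gives a -51.4 kcal/mol reaction energy at B3LYP-D3(BJ)/def2-SVP in the gas phase, in electronic energy, between the minima at the two ends of the path. Oxidised sulfur needs a larger basis than def2-SVP. With the geometries unchanged, a better level, ωB97M-V/def2-TZVP, gives this step a reaction energy of -45.8 kcal/mol.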